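The forecaster thought first of the six-membered ring and of the carbon-carbon double bond inside it. That ring belongs to the step in question: `N#Cc1cccc([C@@H:7]2[CH:2]=[CH:4][CH2:8][S@:9](=O)[O:3]2)c1>>N#Cc1cccc(/[CH:7]=[CH:2]/[CH:4]=[CH2:8])c1.O=[S:9]=[O:3]`. The step drawn here, read from left to right, is a retro-hetero-Diels-Alder loss of sulfur dioxide from a sultine to a diene. As drawn, C7-O3 and C8-S9 break. C8-C4 and C2-C7 rise to double bonds, C4-C2 drops to a single bond, and O3-S9 rises to a double bond. C7 carries the aryl ring with its cyano group, and C8 is a plain methylene end.

What has to be known here? A sceptic would ask how the two breaks share the work, how high the climb is, and what the transition state looks like. The forecaster reasoned that both bonds would go in one concerted event. It argued that the aryl ring on C7 could delocalize positive or radical character as C7-O3 lengthened. The forecaster thought of C8-S9 as a longer and weaker bond to begin with, and it judged that the two bonds should stretch to different degrees. On the climb, the forecaster reasoned that a ring losing a small, stable gas should react readily, and it judged its barrier from that. The forecaster also judged that bond breaking and pi-bond formation would be balanced, so the transition state should be central.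

Now the test, one question at a time. How far does the carbon-oxygen bond stretch on the way to the saddle point? The calculation takes it from C7-O3 at 1.45 Å at the reactant end of the path to C7-O3 at 1.96 Å at the transition state. The forecast of 2.05 Å for C7-O3 was 0.09 Å too long, which counts as a hit. What of the carbon-sulfur bond? Its path runs from C8-S9 at 1.85 Å at the reactant end of the path to C8-S9 at 2.20 Å at the transition state. The forecast of 2.40 Å for C8-S9 was 0.20 Å too long.

Is this structure a genuine saddle point, and which motion carries it across? The optimised structure has a single imaginary frequency of 346i cm-1. In that motion, of the stretching of the two breaking bonds in the imaginary mode, C7-O3 makes up 69%, and of the stretching of the two breaking bonds in the imaginary mode, C8-S9 makes up 31%.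

The next thing to pin down is the height of the climb, and that needs a stated convention: what follows is free energy (low modes after Grimme, 1 atm) at ωB97M-V/def2-TZVP on geometries from B3LYP-D3(BJ)/def2-SVP in the gas phase wherever nothing else is named, with each barrier counted from the minimum at the reactant end of the path. On that footing the step has a barrier of 18.8 kcal/mol in free energy (low modes after Grimme, 1 atm) above the minimum at the reactant end of the path at ωB97M-V/def2-TZVP//B3LYP-D3(BJ)/def2-SVP in the gas phase. The blind forecast of 25.0 kcal/mol for the barrier in free energy (low modes after Grimme, 1 atm) above the minimum at the reactant end of the path at ωB97M-V/def2-TZVP//B3LYP-D3(BJ)/def2-SVP in the gas phase was 6.2 kcal/mol too high. And what separates the two ends of the step? Between them stands a reaction energy of -1.5 kcal/mol in free energy (low modes after Grimme, 1 atm) between the minima at the two ends of the path at ωB97M-V/def2-TZVP//B3LYP-D3(BJ)/def2-SVP in the gas phase.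

One question remains: how far has each bond come at the saddle point? Here a convention is needed again: bond orders are Wiberg bond orders in the IAO basis and charges are IAO charges, at B3LYP-D3(BJ)/def2-SVP. The two breaking bonds appear as C8-S9 with a bond order of 0.47 at the transition state and C7-O3 with a bond order of 0.41. The carbon chain shows C8-C4 with a bond order of 1.31, C2-C7 with a bond order of 1.32 and C4-C2 with a bond order of 1.52. On the sulfur side stands O3-S9 with a bond order of 1.07. Measured against the two ends, C8-S9 has made 46% of its change in bond order, and C7-O3 has made 57% of its change in bond order. Over the pair, the two breaking bonds have made 52% of their change in bond order on average. Along the reaction coordinate, the path has a single stage. As for the look of the saddle point, the blind forecast that the transition state would be central holds: the transition state is central.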